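`C1CC1[N+:1](=[CH2:7])[O-:6].C1C[CH:4]=[CH:9]O1`

Note to self, structures first. In the first partner, C7 is a plain methylene end with a double bond to N1. N1 bears the formal positive charge, a cyclopropyl ring and O6, and O6 bears the formal negative charge. In the second partner, C4 and C9 are the two ends of a double bond inside a five-membered ring: C9 sits next to the ring oxygen, C4 next to a ring methylene.

The step as drawn: `C1CC1[N+:1](=[CH2:7])[O-:6].C1C[CH:4]=[CH:9]O1>>C1C[C@@H:4]2[CH2:7][N:1](C3CC3)[O:6][C@@H:9]2O1`

As drawn, from left to right, this step is a 1,3-dipolar cycloaddition of a nitrone to an alkene.

Reading across, C7-C4 forms and O6-C9 forms, while C7-N1 drops to a single bond and C4-C9 drops to a single bond. The new ring holds C4, C7, N1, O6 and C9, and it shares C4-C9 with the old ring. The path here is the endo one.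

How high should the climb be from the structures alone? The forecaster assumed both new bonds would form in one concerted event. The forecaster reasoned that the unsubstituted C7 would lower the barrier. It thought an electron-rich alkene would help too. It judged that the cyclopropyl group would perturb the step only mildly. The forecaster expected the reaction to release energy since two pi bonds would become two sigma bonds. It reasoned that the fused bicycle would temper this slightly.

Now the saddle point, whose height can be quoted several ways. Convention from here on: here the level is ωB97M-V/def2-TZVP//B3LYP-D3(BJ)/def2-SVP in the gas phase, energies are told in electronic energy and a barrier is measured from the separated molecules, save where something else is named.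

The starting figure is a 14.0 kcal/mol barrier at ωB97M-V/def2-TZVP//B3LYP-D3(BJ)/def2-SVP in the gas phase, in electronic energy, above the separated molecules. The blind forecast of 14.0 kcal/mol for the barrier in electronic energy above the separated molecules at ωB97M-V/def2-TZVP//B3LYP-D3(BJ)/def2-SVP in the gas phase proved exactly right, which counts as a hit.

Zero-point energy comes next, with a 15.7 kcal/mol barrier at ωB97M-V/def2-TZVP//B3LYP-D3(BJ)/def2-SVP in the gas phase, in electronic energy with zero-point energy, above the separated molecules. Enthalpy gives a 15.0 kcal/mol barrier at ωB97M-V/def2-TZVP//B3LYP-D3(BJ)/def2-SVP in the gas phase, in enthalpy, above the separated molecules.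

The free energy of activation is the gap in Gibbs free energy between the saddle point and the starting point, the quantity a rate constant depends on.

The harmonic treatment gives a 29.0 kcal/mol barrier at ωB97M-V/def2-TZVP//B3LYP-D3(BJ)/def2-SVP in the gas phase, in free energy (harmonic, 1 atm), above the separated molecules. Low modes after Grimme give a 29.2 kcal/mol barrier at ωB97M-V/def2-TZVP//B3LYP-D3(BJ)/def2-SVP in the gas phase, in free energy (low modes after Grimme, 1 atm), above the separated molecules. The standard state is the remaining switch, and harmonic modes there give a 27.1 kcal/mol barrier at ωB97M-V/def2-TZVP//B3LYP-D3(BJ)/def2-SVP in the gas phase, in free energy (harmonic, 1 M), above the separated molecules. The Grimme treatment there gives a 27.3 kcal/mol barrier at ωB97M-V/def2-TZVP//B3LYP-D3(BJ)/def2-SVP in the gas phase, in free energy (low modes after Grimme, 1 M), above the separated molecules.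

So far the zero has been the separated molecules. The other zero is the complex of the two partners, the minimum at the reactant end of the path. Counted from it, the calculation has an 18.4 kcal/mol barrier at ωB97M-V/def2-TZVP//B3LYP-D3(BJ)/def2-SVP in the gas phase, in electronic energy, above the complex of the two partners. The free-energy counterpart is a 22.2 kcal/mol barrier at ωB97M-V/def2-TZVP//B3LYP-D3(BJ)/def2-SVP in the gas phase, in free energy (harmonic, 1 M), above the complex of the two partners.

Now where the step leads.

The path has a reaction energy of -32.1 kcal/mol at ωB97M-V/def2-TZVP//B3LYP-D3(BJ)/def2-SVP in the gas phase, in electronic energy, between the minima at the two ends of the path.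

The geometry method has a reaction energy of -26.7 kcal/mol at B3LYP-D3(BJ)/def2-SVP in the gas phase, in electronic energy, between the minima at the two ends of the path.

The reaction has a reaction energy of -40.8 kcal/mol at ωB97M-V/def2-TZVP//B3LYP-D3(BJ)/def2-SVP in the gas phase, in electronic energy, between the separate, relaxed molecules of the two sides.

The blind forecast of -31.0 kcal/mol for the reaction energy in electronic energy between the separate, relaxed molecules of the two sides at ωB97M-V/def2-TZVP//B3LYP-D3(BJ)/def2-SVP in the gas phase proved 9.8 kcal/mol too high.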